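What do the structures themselves show? The step as drawn is `c1(C(F)(F)F)cccc(c1)Nc1ccccc1-c1s[c:2](nn1)[O-:9].[CH3:7][Cl:1]>>C(F)(F)(c1cc(Nc2ccccc2-c2s[c:2](nn2)[O:9][CH3:7])ccc1)F.[Cl-:1]`. The substrate holds a five-membered ring of two carbons, two nitrogens and one sulfur. C2 is one of those ring carbons, and its ring neighbours are a nitrogen and the sulfur. O9 sits on C2 and bears the negative charge. The other ring carbon carries a benzene ring, which is joined through an amine nitrogen to a second benzene ring with a trifluoromethyl group. In the chloromethane, C7 carries three hydrogens and Cl1. Between the two sides, O9-C7 forms and C7-Cl1 breaks. The drawing shows a halide displacement at carbon by an aryloxide.

How high is the barrier of this step? Which kind of energy does such a figure mean, and counted from where? A figure needs its terms: gas-phase electronic energy is meant, measured from the isolated molecules, except where stated. OrbMol v2 (a neural network potential) produced the energies and structures. For this saddle point the computation returns a 14.6 kcal/mol barrier, in electronic energy, above the separate molecules. The path was followed from one initial conformer.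

What does the figure become in free energy? The treatment of low modes after Grimme gives each vibration an entropy between that of a harmonic oscillator and that of a free rotor, nearer the rotor the softer the vibration, while zero-point energy and enthalpy stay harmonic. With that treatment, the computed figure is a 26.4 kcal/mol barrier, in free energy (Grimme's treatment of low modes, 1 atm and 298 K), above the separate molecules. Free energy instead of electronic energy raises the barrier counted from the isolated molecules by 11.8 kcal/mol.

One thing remains to be asked: two molecules apart, or the two partners lying together? Back in electronic energy, the same saddle point has a 23.6 kcal/mol barrier, in electronic energy, above the partners' complex. From the two partners' complex the electronic barrier is 9.0 kcal/mol higher than from the separated molecules. Taken in free energy, the figure is a 24.8 kcal/mol barrier, in free energy, above the two partners' complex. The potential approximates ωB97M-V/def2-TZVPD.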